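Notes to self on the nitrile oxide plus enal addition. The forecaster thought of a three-atom unit adding across a carbon-carbon double bond to close a five-membered ring. To keep the names straight: partner A is `[CH:2]#[N+:3][O-:8]`, which bears C2, N3 and O8, and partner B is `C[C:1](C)=[CH:6]C=O`, which bears C1 and C6. As drawn, the whole thing is `[CH:2]#[N+:3][O-:8].C[C:1](C)=[CH:6]C=O>>C[C:1]1(C)[O:8][N:3]=[CH:2][C@H:6]1C=O`. The bonds C2-C6 and O8-C1 form. C1 carries two methyl groups, C6 carries the aldehyde group and one hydrogen. In the product `C[C:1]1(C)[O:8][N:3]=[CH:2][C@H:6]1C=O` the ring runs through C1, O8, N3, C2 and C6.

How the forecast went. The forecaster reasoned that the aldehyde group would draw electron density from C6. It reasoned that C6 should therefore be the natural site for the carbon end of the three-atom unit, mistaking C6 for the electrophilic end of the alkene, which in this enal is C1. The forecaster argued that C1 is the more substituted carbon, so that bonding of O8 there should come along more slowly. From this it expected the carbon-carbon separation at the saddle point to be the shorter of the two, and it expected the carbon-oxygen separation to be clearly longer. On the barrier, the forecaster thought that the trisubstituted alkene would push it up relative to a bare terminal alkene, and it thought that the aldehyde group would partly compensate. On the position of the saddle point, the forecaster reasoned that both separations should still be long there. It also reasoned that trading a pi bond and a triple bond for two sigma bonds should release a lot of energy. That was the forecaster's basis for where the saddle point should sit along the path.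

Now the computed side, geometry to start with. The reacting atoms form a ring of five atoms at the saddle point, with the aldehyde carbonyl group s-trans to the reacting double bond, and the path runs in one stage. The optimised saddle point has C2-C6 at 2.20 Å at the transition state. On this carbon-carbon distance, the forecast of 2.15 Å for C2-C6 is 0.05 Å shorter than the calculated value and counts as a hit. For reference, the same contact ends as C2-C6 at 1.51 Å at the product end of the path. The other new contact appears as O8-C1 at 2.32 Å at the transition state. The forecast of 2.50 Å for O8-C1 is 0.18 Å longer than the calculated value. That contact finishes as O8-C1 at 1.47 Å at the product end of the path.

Next question: how much bonding is there at those distances? A definition for later me: by bond order is meant the Wiberg bond order in the IAO basis, by charge the IAO charge, at B3LYP-D3(BJ)/def2-SVP. In bond-order terms, the bond order of C2-C6 at the transition state, 0.29, is larger than that of O8-C1, 0.22. Converted to progress, C2-C6 has made 29% of its change in bond order at the transition state, and O8-C1 has made 24% of its change in bond order. The calculation also lists a synchronicity of 0.91 at the transition state. The bonds inside the two partners show a bond order of 2.17 for C2-N3 at the transition state, a bond order of 1.49 for C6-C1 and a bond order of 1.40 for N3-O8. Averaged, the two forming bonds have made 27% of their change in bond order on average. Regarding the place of the saddle point on the path, the blind forecast that the transition state would be early holds: the transition state is early.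

Then the energies. Convention for everything below: what follows is electronic energy at ωB97M-V/def2-TZVP on geometries from B3LYP-D3(BJ)/def2-SVP in the gas phase wherever nothing else is named, with each barrier counted from the separated molecules. The overall change between the two sides is a reaction energy in electronic energy between the separate, relaxed molecules of the two sides at ωB97M-V/def2-TZVP//B3LYP-D3(BJ)/def2-SVP in the gas phase that comes to -46.5 kcal/mol. What does it cost to reach the saddle point, partner by partner? The split is worth remembering: the 19.5 kcal/mol of electronic energy to distort partner A, the 6.2 kcal/mol of electronic energy to distort partner B and the electronic interaction energy of -15.7 kcal/mol between them add up to the barrier of 10.0 kcal/mol in electronic energy above the separated molecules at B3LYP-D3(BJ)/def2-SVP in the gas phase. On the orbital side, the gap from the HOMO of partner A to the LUMO of partner B at B3LYP-D3(BJ)/def2-SVP, 5.9 eV, is smaller than the gap from the HOMO of partner B to the LUMO of partner A at B3LYP-D3(BJ)/def2-SVP, 7.1 eV. With the single-point energy on the same geometry, the climb comes out as a barrier of 12.4 kcal/mol in electronic energy above the separated molecules at ωB97M-V/def2-TZVP//B3LYP-D3(BJ)/def2-SVP in the gas phase. For that height, the blind forecast of 14.0 kcal/mol for the barrier in electronic energy above the separated molecules at ωB97M-V/def2-TZVP//B3LYP-D3(BJ)/def2-SVP in the gas phase lies 1.6 kcal/mol over the calculated value and counts as a hit.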